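Let us put the two partners on the board and read what is drawn. One is a bare fluoride ion, `[F-:2]`, carrying the negative charge on F2. The other is `C[CH:5](C)[F:8]`: the carbon C5 holds one hydrogen, two methyl groups and the fluorine F8. On the right-hand side we draw `C[CH:5](C)[F:2]` and `[F-:8]`. The whole event is `[F-:2].C[CH:5](C)[F:8]>>C[CH:5](C)[F:2].[F-:8]`.

Reading the two sides against each other, the bookkeeping is short. F2-C5 forms. C5-F8 breaks. The two methyl groups and the hydrogen stay on C5 throughout, and the negative charge that began on F2 ends on F8. We also see that the molecule we make is drawn just like the molecule we consumed, with one fluorine exchanged for the other.

That leaves us a handful of open questions. How high is the top of the path? Where along the path does the transition state lie? Do the two bonds at C5 change together, or one after the other? And where do the three atoms F2, C5 and F8 stand near each end of the stretch in which the bonds change?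

Before any numbers go on the board, we fix our conventions. For the energies, what follows is electronic energy at B3LYP-D3(BJ)/ma-def2-SVP (with p functions on hydrogen) in a conductor-like polarizable continuum model of acetonitrile wherever nothing else is named, with each barrier counted from the complex of the two partners; the geometries were optimised in that medium too. For the bonds, bond orders are Wiberg bond orders in the IAO basis.

Now we walk from the reactant end. What we want to look at near the start is the distance from the incoming fluoride to C5, and the state of the bond to the fluorine that will leave. In the calculation, at 5% of the stretch of the path in which the bonds change the electronic energy at B3LYP-D3(BJ)/ma-def2-SVP (with p functions on hydrogen) in a conductor-like polarizable continuum model of acetonitrile is 11.1 kcal/mol above the complex of the two partners, with F2-C5 at 2.47 Å (bond order 0.04), C5-F8 at 1.53 Å (0.73).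

Next we ask for the place of the top. According to the computed path, the transition state lies at 52% of the stretch of the path in which the bonds change. It is worth writing out the two fluorine distances at this spot, side by side: at 52% of the stretch of the path in which the bonds change the electronic energy at B3LYP-D3(BJ)/ma-def2-SVP (with p functions on hydrogen) in a conductor-like polarizable continuum model of acetonitrile is 26.9 kcal/mol above the complex of the two partners, with F2-C5 at 2.02 Å (bond order 0.30), C5-F8 at 2.02 Å (0.30).

The height itself goes on the board now. The climb comes out as a 26.9 kcal/mol barrier in electronic energy above the complex of the two partners at B3LYP-D3(BJ)/ma-def2-SVP (with p functions on hydrogen) in a conductor-like polarizable continuum model of acetonitrile. A second energy evaluation on the same geometries yields a 27.0 kcal/mol barrier in electronic energy above the complex of the two partners at ωB97M-V/def2-TZVP//B3LYP-D3(BJ)/ma-def2-SVP (with p functions on hydrogen) in a conductor-like polarizable continuum model of acetonitrile.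

We move on past the top, toward the product end. Here the roles of the two fluorines are the thing to inspect again: what is the bond of F2 to C5 like, and where is F8 by now? The optimised path shows that at 94% of the stretch of the path in which the bonds change the electronic energy at B3LYP-D3(BJ)/ma-def2-SVP (with p functions on hydrogen) in a conductor-like polarizable continuum model of acetonitrile is 13.2 kcal/mol above the complex of the two partners, with F2-C5 at 1.58 Å (bond order 0.69), C5-F8 at 2.42 Å (0.05).

One question is still standing, the one on the sequence of the two bond changes. To settle it we look for the place where each bond has covered the middle of its own change. The bond-order analysis finds that C5-F8 is half changed at 41% of the stretch of the path in which the bonds change, and that F2-C5 is half changed at 62% of that stretch. As for the sequence, along the path C5-F8 changes before F2-C5.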